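Let us start with the bonds, and you can follow them on the labelled reaction `N[c:2]1[c:8](O)[n:7][n:9][nH:6]1>>N[C:2]12[N:9]([N:7]=[C:8]1O)[NH:6]2`. One new bond is made: C2-N9 forms. As drawn, the step breaks nothing. What does that do to the skeleton? The reactant `N[c:2]1[nH:6][n:9][n:7][c:8]1O` is a single ring of five atoms: C2, C8, N7, N9 and N6. C2 carries the amino group, C8 carries the hydroxyl group, and N6 carries a hydrogen. C2 and N9 are both neighbours of N6, so joining them spans the ring across N6. The product `N[C:2]12[NH:6][N:9]1[N:7]=[C:8]2O` is therefore bicyclic: one small ring holds C2, N6 and N9, the other holds C2, C8, N7 and N9, and the new bond is the edge they share. In the product drawing C2 has four single bonds, and the one double bond left in the skeleton lies between C8 and N7. At the saddle point the forming bond closes a ring of three atoms through N6, while the bonds that change in the Kekulé form make up the larger ring of C2, C8, N7 and N9.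

So much you can read from the drawings. What you cannot read from them is an energy. How high is the climb from the reactant to the top of the path? Where does the bicyclic product lie against the reactant? And how much does either answer move when the level of theory is changed while the geometries stay as they are?

Before any energy, you need the convention: unless something else is named, an energy here is an electronic energy at B3LYP-D3(BJ)/def2-SVP in the gas phase, and a barrier is counted from the minimum at the reactant end of the path. The saddle point and the minima on both sides of it were optimised at that level, and every other level you will meet is a single point on those structures.

Take the geometry's own level to begin with. For the climb, the calculation finds a barrier of 92.1 kcal/mol in electronic energy above the minimum at the reactant end of the path at B3LYP-D3(BJ)/def2-SVP in the gas phase. For the step as a whole there is a reaction energy in electronic energy between the minima at the two ends of the path at B3LYP-D3(BJ)/def2-SVP in the gas phase that comes to 73.0 kcal/mol.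

What happens if you switch off the dispersion term and keep everything else? You then have a barrier of 91.9 kcal/mol in electronic energy above the minimum at the reactant end of the path at B3LYP/def2-SVP//B3LYP-D3(BJ)/def2-SVP in the gas phase. Put as a shift, at B3LYP-D3(BJ)/def2-SVP, in electronic energy, the D3(BJ) dispersion term moves the barrier, counted from the minimum at the reactant end of the path, by 0.2 kcal/mol, which counts as about the same. The reaction energy goes with it: you get a reaction energy in electronic energy between the minima at the two ends of the path at B3LYP/def2-SVP//B3LYP-D3(BJ)/def2-SVP in the gas phase that comes to 72.6 kcal/mol.

Now change level altogether. The next one yields a barrier of 91.6 kcal/mol in electronic energy above the minimum at the reactant end of the path at M06-2X/def2-TZVP//B3LYP-D3(BJ)/def2-SVP in the gas phase. Against the geometry's own level, going from B3LYP-D3(BJ)/def2-SVP to M06-2X/def2-TZVP//B3LYP-D3(BJ)/def2-SVP, in electronic energy in the gas phase, moves the barrier, counted from the minimum at the reactant end of the path, by 0.5 kcal/mol, which counts as about the same. And the product side? Here the computed result is a reaction energy in electronic energy between the minima at the two ends of the path at M06-2X/def2-TZVP//B3LYP-D3(BJ)/def2-SVP in the gas phase that comes to 67.2 kcal/mol.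

One level remains. It returns a barrier of 89.2 kcal/mol in electronic energy above the minimum at the reactant end of the path at ωB97M-V/def2-TZVP//B3LYP-D3(BJ)/def2-SVP in the gas phase. For the two ends of the path you find a reaction energy in electronic energy between the minima at the two ends of the path at ωB97M-V/def2-TZVP//B3LYP-D3(BJ)/def2-SVP in the gas phase that comes to 65.8 kcal/mol. And the shift of the barrier? In this last case, going from B3LYP-D3(BJ)/def2-SVP to ωB97M-V/def2-TZVP//B3LYP-D3(BJ)/def2-SVP, in electronic energy in the gas phase, lowers the barrier, counted from the minimum at the reactant end of the path, by 2.9 kcal/mol.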